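Before any energy, I read what sits on the reacting atoms in the step as drawn, `CC(=O)[C:5]#[N+:6][N-:2]C.C/[CH:8]=[CH:3]/[N+](=O)[O-]>>CC(=O)[C:5]1=[N:6][N:2](C)[C@H:3]([N+](=O)[O-])[C@H:8]1C`. On the left partner, C5 carries the acetyl group and is triple-bonded to N6, which bears the formal positive charge. N2 bears the formal negative charge and carries a methyl group. On the alkene, C3 carries the nitro group and C8 carries a methyl group.

As drawn, from left to right, this step is a 1,3-dipolar cycloaddition of a nitrile imine to an alkene.

The new bonds are C5-C8 and N2-C3, and C8-C3 drops to a single bond. The product is a ring of five atoms: C5, N6, N2, C3 and C8. The acetyl group stays on C5, now double-bonded to N6, and the nitro group and the methyl groups stay on their atoms.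

The forecaster reasoned that the acetyl group would leave the dipole poor in electrons. It expected a somewhat mismatched pairing with the nitro-bearing alkene. That mismatch should raise the barrier against a simple alkene. The forecaster thought the high energy of the dipole would keep the barrier in check. The forecaster reasoned that trading two pi bonds for two sigma bonds should make the step exothermic.

Now for the height of the climb. Unless something else is named, barriers are counted from the separated molecules and given in electronic energy, in the gas phase, at ωB97M-V/def2-TZVP//B3LYP-D3(BJ)/def2-SVP. The calculation places the saddle point at a barrier of 1.8 kcal/mol above the separated molecules, in electronic energy at ωB97M-V/def2-TZVP//B3LYP-D3(BJ)/def2-SVP in the gas phase.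

The blind forecast of 11.0 kcal/mol for the barrier in electronic energy above the separated molecules at ωB97M-V/def2-TZVP//B3LYP-D3(BJ)/def2-SVP in the gas phase lies 9.2 kcal/mol over the calculated value.

A second zero is the complex of the two partners, and from there the climb comes to a barrier of 12.0 kcal/mol above the complex of the two partners, in electronic energy at ωB97M-V/def2-TZVP//B3LYP-D3(BJ)/def2-SVP in the gas phase.

Next I walk through the kinds of energy one rung at a time. The first rung brings a barrier of 3.1 kcal/mol above the separated molecules, in electronic energy with zero-point energy at ωB97M-V/def2-TZVP//B3LYP-D3(BJ)/def2-SVP in the gas phase. Then comes a barrier of 2.4 kcal/mol above the separated molecules, in enthalpy at ωB97M-V/def2-TZVP//B3LYP-D3(BJ)/def2-SVP in the gas phase. The next rung is free energy: the barrier, counted from the separated molecules, rises by 14.9 kcal/mol when free energy (harmonic, 1 atm) takes the place of electronic energy at B3LYP-D3(BJ)/def2-SVP in the gas phase. That places the saddle point at a barrier of 16.7 kcal/mol above the separated molecules, in free energy (harmonic, 1 atm) at ωB97M-V/def2-TZVP//B3LYP-D3(BJ)/def2-SVP in the gas phase.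

The treatment of low modes after Grimme lets each vibration's entropy lie between that of a harmonic oscillator and that of a free rotor, closer to the rotor the softer the vibration, while zero-point energy and enthalpy stay harmonic. With that treatment the calculation has a barrier of 17.1 kcal/mol above the separated molecules, in free energy (low modes after Grimme, 1 atm) at ωB97M-V/def2-TZVP//B3LYP-D3(BJ)/def2-SVP in the gas phase.

The standard state comes last, and the low-mode treatment now stands at a barrier of 15.2 kcal/mol above the separated molecules, in free energy (low modes after Grimme, 1 M) at ωB97M-V/def2-TZVP//B3LYP-D3(BJ)/def2-SVP in the gas phase. The harmonic counterpart stands at a barrier of 14.8 kcal/mol above the separated molecules, in free energy (harmonic, 1 M) at ωB97M-V/def2-TZVP//B3LYP-D3(BJ)/def2-SVP in the gas phase.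

That leaves where the step leads. The step delivers a reaction energy that comes to -74.0 kcal/mol between the separate, relaxed molecules of the two sides, in electronic energy at ωB97M-V/def2-TZVP//B3LYP-D3(BJ)/def2-SVP in the gas phase.

The blind forecast of -50.0 kcal/mol for the reaction energy in electronic energy between the separate, relaxed molecules of the two sides at ωB97M-V/def2-TZVP//B3LYP-D3(BJ)/def2-SVP in the gas phase lies 24.0 kcal/mol over the calculated value.

The path shows a reaction energy that comes to -62.4 kcal/mol between the minima at the two ends of the path, in electronic energy at ωB97M-V/def2-TZVP//B3LYP-D3(BJ)/def2-SVP in the gas phase. The same path shows a reaction energy that comes to -54.8 kcal/mol between the minima at the two ends of the path, in electronic energy at B3LYP-D3(BJ)/def2-SVP in the gas phase.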